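For the step `[H]/N=[CH:1]\[CH:7]=O.C[CH2:5]C>>C[CH:5](C)[CH:7]=O.N=[CH2:1]`, how far and which way is the barrier corrected, and what margin belongs on a further step of its class? The ring of atoms in which the bonds change is made up of C1, C7, C5 and H5, four atoms at the saddle point. This step is classed by the bonds that change in it: a carbon-carbon bond forms, a carbon-hydrogen bond forms, a carbon-carbon bond breaks and a carbon-hydrogen bond breaks; the other members are steps that start from two molecules, taken from a public data set and computed anew, that share this pattern. In the steps of one class the same bonds change and the same ones share an atom; the members have at most 10 non-hydrogen atoms. Of the two molecules, `[H]/N=[CH:1]\[CH:7]=O` is a two-carbon chain with an aldehyde end and an imine end. C7 is the aldehyde carbon: it bears a hydrogen and a doubly bonded oxygen, and a single bond joins it to C1. C1 is the imine carbon: it bears a hydrogen and a doubly bonded nitrogen, and that nitrogen carries a hydrogen of its own. The other molecule, `C[CH2:5]C`, is propane. Its central carbon C5 bears two methyl groups and two hydrogens, and H5 is one of these hydrogens. Two bonds break: C7-C1 and C5-H5. Two bonds form: C5-C7 and H5-C1. The new C5-C7 bond gives the aldehyde `C[CH:5](C)[CH:7]=O`, where C5 now bears C7, two methyl groups and one hydrogen. The new H5-C1 bond gives the imine `[CH2:1]=N`, where C1 bears two hydrogens, the former H5 among them, and its nitrogen. One level throughout, B3LYP-D3(BJ)/def2-SVP, geometries and harmonic frequencies included; 298.15 K, ideal gases at 1 atm each; in this class two molecules meet at the saddle point; each barrier is taken from the separated molecules. From electronic to Gibbs free energy a barrier adds three changes: zero-point energy, thermal enthalpy, and entropy times minus the temperature. In free energy the barrier of this step reads 83.4 kcal/mol, in electronic energy 74.0 kcal/mol: they differ by the correction, +9.4 kcal/mol. By itself the entropy term is +11.6 kcal/mol: two molecules that moved freely are one unit at the saddle point, and that motion is now vibration. In the 85 steps counted for this class the median correction is +9.8 kcal/mol, four in five from +8.4 kcal/mol to +11.1 kcal/mol; this step's correction lies inside that range. On a further step of the class add 9.8 kcal/mol to the electronic barrier and keep a margin of 1.4 kcal/mol: that held in at least four of five counted steps. Here: 74.0 kcal/mol plus 9.8 kcal/mol makes 83.8 kcal/mol, against 83.4 kcal/mol computed: 0.4 kcal/mol apart, inside the margin.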